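Start with the drawing: `CS(=O)(=O)/[CH:8]=[CH:4]/[CH:7]=[CH2:9].C[C:6](C(=O)C(F)(F)F)=[CH2:2]>>CS(=O)(=O)[C@H:8]1[CH:4]=[CH:7][CH2:9][CH2:2][C@@:6]1(C)C(=O)C(F)(F)F`. One molecule holds a chain of four carbons, C8, C4, C7 and C9, with carbon-carbon double bonds at C8-C4 and C7-C9. The methylsulfonyl group sits on C8, and C9 is a methylene end. In the other molecule, C6 is double-bonded to the methylene carbon C2, and C6 also carries a methyl group and the trifluoroacetyl group.

Which bonds change between these two ends? C9 meets C2 and C8 meets C6, so two bonds form, C9-C2 and C8-C6, and a ring of six carbons closes. As drawn, from left to right, this step is a Diels-Alder reaction. Within that ring, C7-C4 rises to a double bond, while C9-C7, C4-C8 and C2-C6 each drop to a single bond. The product carries the methylsulfonyl group on C8 and the methyl and trifluoroacetyl groups on the neighbouring ring atom C6.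

What shape does the saddle point of this step have? The reacting atoms form a ring of six atoms, and the calculated transition state is endo, with the trifluoroacetyl group as the reference group, and s-cis.

How high does that saddle point stand? An answer needs a convention. For all that comes, unless the sentence names something else, read every energy as electronic energy at ωB97M-V/def2-TZVP on geometries from B3LYP-D3(BJ)/def2-SVP in the gas phase and every barrier as measured from the separated molecules. The step has to cross a barrier of 18.6 kcal/mol at ωB97M-V/def2-TZVP//B3LYP-D3(BJ)/def2-SVP in the gas phase, in electronic energy, above the separated molecules.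

Does that figure stay put when only the level of theory changes and the structures stay fixed? Level after level on the same structures (the saddle point and the minima on both sides, from B3LYP-D3(BJ)/def2-SVP), the barrier in electronic energy above the separated molecules in the gas phase reads 7.9 kcal/mol at B3LYP-D3(BJ)/def2-SVP, 14.9 kcal/mol at B3LYP-D3(BJ)/def2-TZVP, 15.4 kcal/mol at M06-2X/6-311+G(d,p), 18.4 kcal/mol at M06-2X/def2-TZVP and 18.6 kcal/mol at ωB97M-V/def2-TZVP.

How far does each of these levels stand from the level that produced the geometries? The opening comparison keeps the functional of the geometries: from B3LYP-D3(BJ)/def2-SVP to B3LYP-D3(BJ)/def2-TZVP//B3LYP-D3(BJ)/def2-SVP the barrier, counted from the separated molecules, rises by 7.0 kcal/mol; both barriers are in electronic energy in the gas phase. The next comparison changes the functional. From B3LYP-D3(BJ)/def2-SVP to M06-2X/6-311+G(d,p)//B3LYP-D3(BJ)/def2-SVP the barrier, counted from the separated molecules, rises by 7.5 kcal/mol; both barriers are in electronic energy in the gas phase. The closing comparison keeps that new functional and takes another basis set: from B3LYP-D3(BJ)/def2-SVP to M06-2X/def2-TZVP//B3LYP-D3(BJ)/def2-SVP the barrier, counted from the separated molecules, rises by 10.5 kcal/mol; both barriers are in electronic energy in the gas phase.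

Where does the step lead, once the ring has closed? The step shows a reaction energy of -41.7 kcal/mol at B3LYP-D3(BJ)/def2-SVP in the gas phase, in electronic energy, between the minima at the two ends of the path. It has a reaction energy of -42.2 kcal/mol at ωB97M-V/def2-TZVP//B3LYP-D3(BJ)/def2-SVP in the gas phase, in electronic energy, between the minima at the two ends of the path.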